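The ring in which the bonds change holds six atoms, and the reaction as drawn shows where they come from: `Cl[C:3]1=[CH:2]C[CH:4]=[CH:6]1.C[C:5]#[C:7]C#N>>C[C:5]1=[C:7](C#N)[C@H:4]2C[C@@H:2]1[C:3](Cl)=[CH:6]2`. Four of them, C2, C3, C6 and C4, lie in the five-membered ring of `Cl[C:3]1=[CH:2]C[CH:4]=[CH:6]1`, where chlorine sits on C3 and a methylene carbon links C2 to C4. The other two, C5 and C7, are the alkyne carbons of `C[C:5]#[C:7]C#N`; C5 bears the methyl group and C7 the cyano group. Going round the ring, two bonds form, C2-C5 and C4-C7. C3-C6 rises to a double bond, C2-C3 drops to a single bond, C6-C4 drops to a single bond, and the triple bond C5-C7 drops to a double bond. As drawn, from left to right, this step is a Diels-Alder reaction with an alkyne as the dienophile.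

All of this is read from the drawing, and none of it says how high the step stands. What has to be known before a barrier means anything? Which kind of energy is it, counted from which zero, with which method, in which medium? And how far does the figure move when one of those choices moves?

Energies are given in electronic energy at ωB97M-V/def2-TZVP//B3LYP-D3(BJ)/def2-SVP in the gas phase and a barrier is counted from the separated molecules, unless something else is named. On that convention, the step faces a barrier that comes to 18.4 kcal/mol in electronic energy above the separated molecules at ωB97M-V/def2-TZVP//B3LYP-D3(BJ)/def2-SVP in the gas phase.

Is that figure tied to the method? The geometries can stay fixed while the energy method is swapped. The barrier in electronic energy above the separated molecules in the gas phase, always with the saddle point and the minima on both sides as optimised at B3LYP-D3(BJ)/def2-SVP, comes to 12.9 kcal/mol at B3LYP-D3(BJ)/def2-SVP, 12.2 kcal/mol at B3LYP-D3(BJ)/6-31G(d), 16.1 kcal/mol at B3LYP-D3(BJ)/def2-TZVP, 17.0 kcal/mol at M06-2X/6-311+G(d,p) and 18.4 kcal/mol at ωB97M-V/def2-TZVP. Each of those values needs a reference, and the obvious one is the method that produced the geometries. Changing the basis set on that method is the first test: in electronic energy in the gas phase, the change from B3LYP-D3(BJ)/def2-SVP to B3LYP-D3(BJ)/6-31G(d)//B3LYP-D3(BJ)/def2-SVP moves the barrier, counted from the separated molecules, by 0.7 kcal/mol: the two values count as about the same. A second basis set is the next test: in electronic energy in the gas phase, the change from B3LYP-D3(BJ)/def2-SVP to B3LYP-D3(BJ)/def2-TZVP//B3LYP-D3(BJ)/def2-SVP raises the barrier, counted from the separated molecules, by 3.2 kcal/mol. Changing functional and basis set at once is the third: in electronic energy in the gas phase, the change from B3LYP-D3(BJ)/def2-SVP to M06-2X/6-311+G(d,p)//B3LYP-D3(BJ)/def2-SVP raises the barrier, counted from the separated molecules, by 4.1 kcal/mol.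

What of the medium, then? Two solvents, each under two continuum models, test that choice. First, the barrier, counted from the separated molecules, moves by 0.1 kcal/mol on the way from the gas phase into a conductor-like polarizable continuum model of acetonitrile, at B3LYP-D3(BJ)/def2-SVP, in electronic energy: the two values count as about the same. The same solvent under its other model comes next: the barrier, counted from the separated molecules, moves by 0.8 kcal/mol on the way from the gas phase into the SMD (solvation model based on density) continuum model of acetonitrile, at B3LYP-D3(BJ)/def2-SVP, in electronic energy: the two values count as about the same. Then the second solvent: the barrier, counted from the separated molecules, moves by 0.1 kcal/mol on the way from the gas phase into a conductor-like polarizable continuum model of toluene, at B3LYP-D3(BJ)/def2-SVP, in electronic energy: the two values count as about the same. Its other model closes the series: the barrier, counted from the separated molecules, rises by 1.4 kcal/mol on the way from the gas phase into the SMD (solvation model based on density) continuum model of toluene, at B3LYP-D3(BJ)/def2-SVP, in electronic energy.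

Where does the path lead, once the saddle point is passed? The step has a reaction energy that comes to -28.6 kcal/mol in electronic energy between the minima at the two ends of the path at B3LYP-D3(BJ)/def2-SVP in the gas phase. The step shows a reaction energy that comes to -32.7 kcal/mol in electronic energy between the minima at the two ends of the path at ωB97M-V/def2-TZVP//B3LYP-D3(BJ)/def2-SVP in the gas phase.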